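The ring of atoms in which the bonds change lies in this step: `CS[C:7](=[S:2])[O:5][C:1](C)(C)[CH2:4]C1OCCO1>>CS[C:7]([SH:2])=[O:5].C[C:1](C)=[CH:4]C1OCCO1`. Six atoms make up that ring at the transition state: H4, S2, C7, O5, C1 and C4.

The step drawn here, read from left to right, is a Chugaev elimination.

What stands on the left? One molecule, a dithiocarbonate ester. Its central carbon C7 carries a methylthio group and the thione sulfur S2. O5 links C7 to C1, a tertiary carbon with two methyl groups. The neighbouring carbon C4 is a methylene group that carries a 1,3-dioxolane ring through the ring's acetal carbon, and H4 is one of its two hydrogens.

What stands on the right? Two molecules. One is the sulfur-containing fragment, in which C7 keeps its methylthio group and S2 is now a thiol sulfur. The other is an alkene that carries the two methyl groups at C1 and the dioxolane ring at C4.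

Which bonds are new, and which are gone? H4-S2 is the new bond. H4-C4 breaks, and C1-O5 breaks.

What becomes of the bonds that remain within the ring? C4-C1 rises to a double bond. O5-C7 rises to a double bond, which makes C7 a carbonyl carbon. C7-S2 drops to a single bond.

Geometries, harmonic frequencies and energies are all computed at B3LYP-D3(BJ)/def2-SVP in the gas phase; the class is one in which one molecule becomes two; for both reaction energies the reactant side's energy is taken off the product side's: a difference between the separate, relaxed molecules of the two sides; 298.15 K, every species an ideal gas at 1 atm.

This step's reaction energy is 17.7 kcal/mol in electronic energy and -2.8 kcal/mol in free energy: a correction of -20.5 kcal/mol.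

By itself the entropy term is -16.5 kcal/mol: each of the two products has translation and rotation of its own, where the one reactant had a single share; the remaining -4.0 kcal/mol of the correction comes from zero-point energy and thermal enthalpy.

Across all classes, over 8,144 computed steps in which one molecule becomes two (none larger than 24 non-hydrogen atoms), the corrections have their median at -15.1 kcal/mol; -17.1 kcal/mol to -13.3 kcal/mol holds four in five; so a step of no known class is estimated by its electronic reaction energy less 15.1 kcal/mol, with 2.0 kcal/mol as the margin. The margin is too narrow for some kinds of splitting, though, which take off about 18 kcal/mol.

Set apart as this class, 152 counted steps show a median correction of -18.1 kcal/mol, with -19.3 kcal/mol to -17.2 kcal/mol for four in five; this step lies under that range.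

To estimate the reaction energy in free energy of a further step of this class, take 18.1 kcal/mol off its electronic reaction energy and allow 1.2 kcal/mol, that range's farthest reach from its median; what the margin covers is the correction's spread, not the error of a reaction energy.

For this step the count of molecules alone leads to 2.6 kcal/mol, the calculation to -2.8 kcal/mol: a gap of 5.4 kcal/mol, outside the count's margin of 2.0 kcal/mol.

The class's rule, worked likewise: 17.7 kcal/mol less 18.1 kcal/mol gives -0.4 kcal/mol, 2.4 kcal/mol from the computed -2.8 kcal/mol, outside the class's margin of 1.2 kcal/mol; on this step the class's rule is the closer of the two.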